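Which groups sit on the reacting atoms of this drawing: `C[CH:4]=[N+:1]=[N-:9].C[C:8](C)=[N:7]C(F)(F)F>>C[C@H:4]1[N:1]=[N:9][N:7](C(F)(F)F)[C:8]1(C)C`?

As drawn, from left to right, this step is a 1,3-dipolar cycloaddition of a diazo compound to an imine.

On the left stand two molecules. In the diazo compound, C4 carries a methyl group and one hydrogen, and the chain of C4, N1 and N9 is drawn with a positive formal charge on N1 and a negative formal charge on N9. In the imine, C8 carries two methyl groups, and N7, the other end of the carbon-nitrogen double bond, carries a trifluoromethyl group.

What stands on the right? One molecule, built on a ring of five atoms: C4, N1, N9, N7 and C8 in that order, with both formal charges gone. C4 is drawn there as a stereocentre of one defined configuration.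

Which bonds are new? Two bonds form: C4-C8 joins the two carbon atoms, and N9-N7 joins the end nitrogen of the diazo chain to the imine nitrogen.

Which bonds are gone? None of the connections drawn on the left is lost. C4-N1 drops to a single bond, and C8-N7 drops to a single bond.

In this class two molecules become one; geometries, harmonic frequencies and energies are all computed at B3LYP-D3(BJ)/def2-SVP in the gas phase; both reaction energies are differences between the separate, relaxed molecules of the two sides, product side less reactant side; free energies are for ideal gases at 298.15 K, each species at 1 atm. This step's reaction energy: -23.2 kcal/mol in electronic energy, -3.3 kcal/mol in free energy; the correction is +19.9 kcal/mol. Two molecules end as one, so free motion has turned into vibration: the entropy term alone comes to +16.5 kcal/mol; zero-point energy and thermal enthalpy make up the other +3.4 kcal/mol of the correction. Class aside, over 22,021 computed steps in which two molecules become one, none larger than 28 non-hydrogen atoms, the median of the corrections is +18.1 kcal/mol and four in five fall between +16.1 kcal/mol and +19.7 kcal/mol; where no class is known, add 18.1 kcal/mol to the electronic reaction energy and keep a margin of 2.0 kcal/mol. The margin is too narrow for some kinds of joining, though, whose correction is only about 15 kcal/mol. Among 68 counted steps of this class the median correction is +18.6 kcal/mol; +17.5 kcal/mol to +19.5 kcal/mol holds four in five; this step lies over that range. With the class known, add 18.6 kcal/mol to a further step's electronic reaction energy to get the one in free energy, with a margin of 1.1 kcal/mol (how far that range reaches from its median); such a margin covers the correction alone and says nothing of how accurate either reaction energy is. For this step the count of molecules alone leads to -5.1 kcal/mol, the calculation to -3.3 kcal/mol: a gap of 1.8 kcal/mol, inside the count's margin of 2.0 kcal/mol. With the class known, -23.2 kcal/mol plus 18.6 kcal/mol comes to -4.6 kcal/mol, which leaves 1.3 kcal/mol to the computed -3.3 kcal/mol, outside the class's margin of 1.1 kcal/mol; the nearer estimate is the class's.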